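How high is the barrier of this step, and is that one number or several?

Look first at what sits on the reacting atoms in `C/[N:1]=[N+:7](\C)[N-:2]c1c(F)c(F)c(F)c(F)c1F.[CH:5]#[CH:8]>>C[N:1]1[N:7](C)[N:2](c2c(F)c(F)c(F)c(F)c2F)[CH:8]=[CH:5]1`. N1 carries a methyl group, and so does the central N7, which bears the formal positive charge. N2 bears the formal negative charge and carries the pentafluorophenyl ring. C5 and C8 each carry one hydrogen and nothing else. N1 bonds to C5 and N2 bonds to C8, so two bonds form and a five-membered ring closes through N1, N7, N2, C8 and C5. The step drawn here, read from left to right, is a 1,3-dipolar cycloaddition of an azimine to an alkyne.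

Before any energy, consider what one might foresee from the drawing. The forecaster reasoned that the alkyne would be a poor acceptor. It also expected the dipole to pay for bending at N7 and for pyramidalizing N1 and N2. The forecaster argued that the pentafluorophenyl ring on N2 would stabilize the starting dipole and raise the barrier. For the overall energy, the forecaster expected the step to release energy. Two new bonds from nitrogen to carbon should replace an alkyne pi bond and the delocalized pi system of the dipole. Lost aryl conjugation and weak nitrogen-nitrogen single bonds should temper that gain, and the forecaster mistakenly said the same of lost charge separation, which normally adds to the gain.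

Now for the computed values. One saddle point can carry several correct barriers, so each number needs its conditions attached. What follows is electronic energy at ωB97M-V/def2-TZVP on geometries from B3LYP-D3(BJ)/def2-SVP in the gas phase wherever nothing else is named, with each barrier counted from the separated molecules. The calculation gives a 23.1 kcal/mol barrier in electronic energy above the separated molecules at ωB97M-V/def2-TZVP//B3LYP-D3(BJ)/def2-SVP in the gas phase. The blind forecast of 19.0 kcal/mol for the barrier in electronic energy above the separated molecules at ωB97M-V/def2-TZVP//B3LYP-D3(BJ)/def2-SVP in the gas phase came out 4.1 kcal/mol too low.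

Next, hold the structures still and change only the method that prices them. Keeping the structures of the saddle point and of the minima on both sides as B3LYP-D3(BJ)/def2-SVP gave them, the barrier in electronic energy above the separated molecules in the gas phase is 16.1 kcal/mol at B3LYP-D3(BJ)/def2-SVP, 18.1 kcal/mol at M06-2X/6-31G(d), 19.0 kcal/mol at PBE0-D3(BJ)/def2-TZVP, 24.8 kcal/mol at ωB97X-D/def2-TZVP and 23.1 kcal/mol at ωB97M-V/def2-TZVP. Each method can also be set against the one that made the geometries. In electronic energy in the gas phase, the change from B3LYP-D3(BJ)/def2-SVP to M06-2X/6-31G(d)//B3LYP-D3(BJ)/def2-SVP raises the barrier, counted from the separated molecules, by 2.0 kcal/mol. In electronic energy in the gas phase, the change from B3LYP-D3(BJ)/def2-SVP to PBE0-D3(BJ)/def2-TZVP//B3LYP-D3(BJ)/def2-SVP raises the barrier, counted from the separated molecules, by 2.9 kcal/mol. In electronic energy in the gas phase, the change from B3LYP-D3(BJ)/def2-SVP to ωB97X-D/def2-TZVP//B3LYP-D3(BJ)/def2-SVP raises the barrier, counted from the separated molecules, by 8.7 kcal/mol.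

That leaves the question of where the step leads. The step has a reaction energy of -48.9 kcal/mol in electronic energy between the minima at the two ends of the path at ωB97M-V/def2-TZVP//B3LYP-D3(BJ)/def2-SVP in the gas phase. It has a reaction energy of -48.8 kcal/mol in electronic energy between the minima at the two ends of the path at B3LYP-D3(BJ)/def2-SVP in the gas phase. It also has a reaction energy of -52.2 kcal/mol in electronic energy between the separate, relaxed molecules of the two sides at ωB97M-V/def2-TZVP//B3LYP-D3(BJ)/def2-SVP in the gas phase. The blind forecast of -52.0 kcal/mol for the reaction energy in electronic energy between the separate, relaxed molecules of the two sides at ωB97M-V/def2-TZVP//B3LYP-D3(BJ)/def2-SVP in the gas phase came out 0.2 kcal/mol too high, which counts as a hit.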